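`C[O:8][C:5](C)(C)[CH2:2][C:1]#N`

Start with the ring: at the saddle point the four reacting atoms O8, C5, C2 and C1 form the ring in which everything happens, and the step as drawn is `C[O:8][C:5](C)(C)[CH2:2][C:1]#N>>C[C:5](C)=[CH2:2].C[O:8][C:1]#N`. In this step, as in every member of its class, a carbon-oxygen bond forms, a carbon-carbon bond breaks, a carbon-oxygen bond breaks and a carbon-carbon single bond becomes a double bond; the members are steps that start from one molecule, all from two public data sets and recomputed here. Membership goes by the changing bonds and by which of them share an atom, not by what else the molecule bears; the largest member has 10 non-hydrogen atoms.

Now the atoms. The reactant `C[O:8][C:5](C)(C)[CH2:2][C:1]#N` is a single open-chain nitrile with a methoxy group on its carbon chain. C1 is the nitrile carbon, triply bonded to nitrogen and singly bonded to C2. C2 is a methylene carbon with two hydrogens, and it links C1 to C5. C5 bears two methyl groups besides C2 and O8. O8 is the ether oxygen, bonded to C5 and to a methyl group. No atom carries a formal charge.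

What changes: O8-C1 forms, C2-C1 breaks, C5-O8 breaks, and C5-C2 rises to a double bond. One molecule becomes two. Isobutene `C[C:5](C)=[CH2:2]` has the new double bond between C5, now bearing two methyl groups, and C2, now bearing two hydrogens. Methyl cyanate `C[O:8][C:1]#N` has the new bond from O8 to C1, and C1 now bears that oxygen and the nitrogen.

The two barriers told here count from the minimum at the reactant end of the path; in this class one molecule passes through the saddle point; all at B3LYP-D3(BJ)/def2-SVP in the gas phase, the geometries and harmonic frequencies too. At absolute zero the vibrations still hold energy, the zero-point energy; its change up to the saddle point corrects the electronic barrier. This step has an electronic barrier of 68.3 kcal/mol; with zero-point energy it stands at 65.7 kcal/mol: a correction of -2.6 kcal/mol. 325 steps of the class are counted: their median correction is -3.1 kcal/mol, and four of five run from -4.3 kcal/mol to -2.0 kcal/mol; this step's correction lies inside that range. With 3.1 kcal/mol taken off, the electronic barrier met the barrier with zero-point energy within 1.2 kcal/mol in at least four of five counted steps; the same serves for a further step of the class. Here: 65.2 kcal/mol with the median correction, 65.7 kcal/mol by the calculation: 0.5 kcal/mol apart, inside the margin.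

How often such an estimate holds was counted on some computed cases of the class; for further cases it may hold less often.

B3LYP-D3(BJ)/def2-SVP puts this step's electronic barrier too low: on the same geometries ωB97M-V/def2-TZVP gives 76.0 kcal/mol.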